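We write the step on the board, `C=C[C:4]#[N+:9][O-:6].O=C/[CH:2]=[CH:7]/c1ccco1>>C=C[C:4]1=[N:9][O:6][C@@H:2](C=O)[C@@H:7]1c1ccco1`, and two bonds have to be made, C4-C7 and O6-C2. As for what has to give way, C7-C2 drops to a single bond, and C4-N9, drawn triple on the left, stands double on the right. In `C=C[C:4]#[N+:9][O-:6]`, N9 carries the plus charge and O6 the minus charge; the product shows neither charge. Reading round the product, C4, N9, O6, C2 and C7 make a ring of five atoms, with the vinyl group on C4, the aldehyde group on C2 and the furan ring on C7. The step drawn here, read from left to right, is a 1,3-dipolar cycloaddition of a nitrile oxide to an alkene.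

We locate the saddle point and the minima on both sides at B3LYP-D3(BJ)/def2-SVP, and every other level is a single point on those geometries. At the saddle point the reacting atoms form a ring of five atoms, and the carbonyl group on C2 is s-cis. How high does the saddle point stand above the separated molecules, and how far does that number differ from level to level? What does the reaction energy come to at each level?

For the energies, what follows is electronic energy at B3LYP-D3(BJ)/def2-SVP in the gas phase wherever nothing else is named, with each barrier counted from the separated molecules. We start from a barrier in electronic energy above the separated molecules at B3LYP-D3(BJ)/def2-SVP in the gas phase that comes to 10.3 kcal/mol. Taking the basis sets in turn, the calculation returns a barrier in electronic energy above the separated molecules at B3LYP-D3(BJ)/6-31G(d)//B3LYP-D3(BJ)/def2-SVP in the gas phase that comes to 9.1 kcal/mol. The next entry on the board is a barrier in electronic energy above the separated molecules at B3LYP-D3(BJ)/def2-TZVP//B3LYP-D3(BJ)/def2-SVP in the gas phase that comes to 14.7 kcal/mol. Turning to the other levels, we write down a barrier in electronic energy above the separated molecules at PBE0-D3(BJ)/def2-TZVP//B3LYP-D3(BJ)/def2-SVP in the gas phase that comes to 13.9 kcal/mol. The final barrier on our list is a barrier in electronic energy above the separated molecules at ωB97X-D/def2-SVP//B3LYP-D3(BJ)/def2-SVP in the gas phase that comes to 13.0 kcal/mol.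

Now the product side of the board. Our starting entry here is a -32.3 kcal/mol reaction energy in electronic energy between the separate, relaxed molecules of the two sides at B3LYP-D3(BJ)/def2-SVP in the gas phase. The two basis-set entries are a -35.4 kcal/mol reaction energy in electronic energy between the separate, relaxed molecules of the two sides at B3LYP-D3(BJ)/6-31G(d)//B3LYP-D3(BJ)/def2-SVP in the gas phase and a -27.4 kcal/mol reaction energy in electronic energy between the separate, relaxed molecules of the two sides at B3LYP-D3(BJ)/def2-TZVP//B3LYP-D3(BJ)/def2-SVP in the gas phase. The remaining two levels bring a -35.9 kcal/mol reaction energy in electronic energy between the separate, relaxed molecules of the two sides at PBE0-D3(BJ)/def2-TZVP//B3LYP-D3(BJ)/def2-SVP in the gas phase and a -41.1 kcal/mol reaction energy in electronic energy between the separate, relaxed molecules of the two sides at ωB97X-D/def2-SVP//B3LYP-D3(BJ)/def2-SVP in the gas phase.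

We now set each barrier against the level of the geometry, in the same order. Starting with the basis sets, going from B3LYP-D3(BJ)/def2-SVP to B3LYP-D3(BJ)/6-31G(d)//B3LYP-D3(BJ)/def2-SVP, in electronic energy in the gas phase, lowers the barrier, counted from the separated molecules, by 1.1 kcal/mol. Next on the board, going from B3LYP-D3(BJ)/def2-SVP to B3LYP-D3(BJ)/def2-TZVP//B3LYP-D3(BJ)/def2-SVP, in electronic energy in the gas phase, raises the barrier, counted from the separated molecules, by 4.4 kcal/mol. For the third entry, going from B3LYP-D3(BJ)/def2-SVP to PBE0-D3(BJ)/def2-TZVP//B3LYP-D3(BJ)/def2-SVP, in electronic energy in the gas phase, raises the barrier, counted from the separated molecules, by 3.6 kcal/mol. And for the final entry, going from B3LYP-D3(BJ)/def2-SVP to ωB97X-D/def2-SVP//B3LYP-D3(BJ)/def2-SVP, in electronic energy in the gas phase, raises the barrier, counted from the separated molecules, by 2.7 kcal/mol.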